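The groups on and next to the reacting atoms can be read off the reaction as drawn: `C/[N+:1]([CH2-:3])=[CH:8]/c1ccccc1.CC(=O)[C:7]#[CH:9]>>CC(=O)[C:7]1=[CH:9][C@@H:8](c2ccccc2)[N:1](C)[CH2:3]1`. As drawn, from left to right, this step is a 1,3-dipolar cycloaddition of an azomethine ylide to an alkyne. The ylide `C/[N+:1]([CH2-:3])=[CH:8]/c1ccccc1` presents three reacting atoms in a chain: C3, N1 and C8. C3 is a methylene end with a formal negative charge; besides its two hydrogens, its only neighbour is N1. N1 carries the formal positive charge and a methyl group, and a double bond joins it to C8. C8 bears one hydrogen and a phenyl group, which places the aromatic ring directly on a reacting atom. The alkyne `CC(=O)[C:7]#[CH:9]` is a ketone whose triple bond runs between C7 and C9. C7 bears the acetyl group, with the carbonyl carbon joined directly to it. C9 is the terminal carbon and bears a single hydrogen.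

Two bonds form in this step. The new bond C8-C9 joins the phenyl-bearing carbon of the ylide to the terminal carbon of the alkyne. The new bond C3-C7 joins the methylene end to the acetyl-bearing carbon. C8-N1 drops to a single bond. C9-C7, drawn triple in the alkyne, is drawn double in the product. C3-N1 is drawn as a single bond on both sides of the arrow, and the formal charges on N1 and C3 are absent from the product. No bond is drawn as breaking. At the saddle point the reacting atoms form a ring of five atoms.

The product `CC(=O)[C:7]1=[CH:9][C@@H:8](c2ccccc2)[N:1](C)[CH2:3]1` contains a ring of five atoms, with N1, C3, C7, C9 and C8 in sequence around it. N1 is a neutral ring nitrogen that still carries its methyl group. C3 is a ring methylene between N1 and C7. C7 carries the acetyl group and is one end of the ring double bond, and C9, with its hydrogen, is the other end. C8 lies between C9 and N1, carries the phenyl group and a hydrogen, and is the one stereocentre of the product.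

Energies are electronic, at B3LYP-D3(BJ)/def2-SVP in the gas phase, counted from the complex of the two partners; how far a bond has come means the share made of its change in Wiberg bond order between the path's two ends. The barrier comes to 2.9 kcal/mol, the reaction energy to -74.4 kcal/mol. The saddle point in numbers: C8-C9 2.29 Å (bond order 0.28) and C3-C7 2.63 Å (bond order 0.14). There the two forming bonds have come 18% of their way on the mean; in its class, 123 steps computed alike, the median is 21% and eight of ten lie between 15% and 23%: this step lies inside that span. Of these steps the half with a reaction energy of -67.2 kcal/mol or under has its saddle points at a median of 19%, the other half at 22%: in this class the bonds have come less far at the saddle points of the more downhill steps; this step is of the more downhill half. Three classes computed alike, in the order of their median reaction energies, each with that median and with the median of how far the bonds have come at its saddle points: this step's own class, 123 steps: -67.2 kcal/mol, 21%; 32 steps of the kind a cycloreversion of a primary ozonide to a carbonyl oxide and a carbonyl compound: -10.1 kcal/mol, 54%; 382 steps of the kind an azide-tetrazole ring closure: +0.9 kcal/mol, 36%. On a next step of this step's class allow for 6 points to either side of the class's median: eight of ten or more of its steps lie within that; less far the more downhill that next step is. At the more reliable ωB97M-V/def2-TZVP the median reaction energy for the azide-tetrazole ring closure would be about -5 kcal/mol in place of +0.9 kcal/mol, so over half of the steps counted for it are downhill, not uphill.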